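`[CH:1]#[N+:5][CH2-:3].N#CC[CH:7]=[CH2:8]>>N#CC[C@H:7]1[CH:1]=[N:5][CH2:3][CH2:8]1`

`[CH:1]#[N+:5][CH2-:3].C[Se][CH:7]=[CH2:8]>>C[Se][C@H:7]1[CH:1]=[N:5][CH2:3][CH2:8]1`

As drawn, from left to right, either reaction is a 1,3-dipolar cycloaddition of a nitrile ylide to an alkene.

The cyanomethyl member and the methylseleno member share one dipole, the nitrile ylide `[CH:1]#[N+:5][CH2-:3]`, in which N5 carries a formal positive charge, the methylene carbon C3 a formal negative charge, and the terminal carbon C1 one hydrogen. Each alkene has the same reacting unit: C7, bearing one hydrogen and the varied group, is doubly bonded to the terminal methylene carbon C8. In both reactions two bonds form, C1-C7 and C3-C8, and no bond breaks; C7-C8 drops to a single bond and C1-N5 to a double bond. The one group that changes stands on C7, an atom that gains a bond: a cyanomethyl group in `[CH2:8]=[CH:7]CC#N` and a methylseleno group in `[CH2:8]=[CH:7][Se]C`. The products, `N#CC[C@H:7]1[CH:1]=[N:5][CH2:3][CH2:8]1` and `C[Se][C@H:7]1[CH:1]=[N:5][CH2:3][CH2:8]1`, are five-membered rings of C1, N5, C3, C8 and C7, with a carbon-nitrogen double bond in the ring and the group on C7.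

One set of geometries, from the gas phase, serves both media; which barrier is the lower is said only for gaps over 1.0 kcal/mol; a barrier means, for both members, the height above the separated molecules; every barrier below is an electronic energy at B3LYP-D3(BJ)/def2-SVP.

The cyanomethyl member's barrier stands at 2.4 kcal/mol and the methylseleno member's at 4.6 kcal/mol in the gas phase, a gap of 2.2 kcal/mol with the cyanomethyl member as the lower.

The barriers in a conductor-like polarizable continuum model of acetonitrile are 5.4 kcal/mol for the cyanomethyl member and 6.5 kcal/mol for the methylseleno member; between the two lies a gap of 1.1 kcal/mol, the cyanomethyl member being the lower.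

The change from the gas phase to the conductor-like model of acetonitrile moves the cyanomethyl member's barrier by +3.0 kcal/mol and the methylseleno member's by +1.9 kcal/mol; the methylseleno member's barrier less the cyanomethyl member's makes a gap of +2.2 kcal/mol before the change and of +1.1 kcal/mol after, a move of 1.1 kcal/mol.

Taking the counted pairs of the class together, 84 pairs of 96 reactions, a single barrier moves by a median of 1.9 kcal/mol, the gap of a pair by a median of 0.5 kcal/mol, signs left aside; eight of ten gaps stay within 1.0 kcal/mol; where the gap is called in the gas phase, in 57 pairs, the order holds in the conductor-like model of acetonitrile in 51, turns in none and is too close to call in 6; this pair is one of those counted.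

Where a further pair of the class comes in, the gap in the gas phase stands for the gap in the conductor-like model of acetonitrile, give or take 1.0 kcal/mol in eight cases of ten; the barriers themselves move at least twice as far: 1.9 kcal/mol in the median against 0.5 kcal/mol; none of these numbers says how accurate the continuum model is.

The gap of this pair moves by 1.1 kcal/mol, which lies beyond the 1.0 kcal/mol that covers eight cases of ten; and the order stands: the lower barrier is the cyanomethyl member's in the gas phase and in the conductor-like model of acetonitrile.

How often such an estimate holds was counted on some computed cases of the class; for further cases it may hold less often.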